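The task is to trace the step `Fc1ccccc1[S@@:2]([S:1][CH3:4])=[O:8]>>[CH2:4]=[S:1].Fc1ccccc1[S:2][OH:8]` along its path, bond by bond, and to give its barrier.

One bond forms, H4-O8, and two break, H4-C4 and S1-S2; in the same step C4-S1 rises to a double bond and S2-O8 drops to a single bond. Read off the reactant `[CH3:4][S:1][S@@:2](=[O:8])c1ccccc1F`, the atoms concerned make up a chain: H4 is one of the three hydrogens on the methyl carbon C4, C4 is bound to S1, S1 is bound to S2, and S2 carries O8 as a doubly bound oxygen as well as the fluorophenyl ring. The fluorine stands on the ring carbon next to the one that bears S2. Neither the fluorine nor the ring carbons appear among the bonds that change. So H4 has to pass from one end of the chain to the other, from C4 to O8, while the chain is cut between S1 and S2. Two molecules come out. One is `[CH2:4]=[S:1]`, in which C4 keeps its other two hydrogens and is doubly bound to S1. The other is `[OH:8][S:2]c1ccccc1F`, in which S2 keeps the ring and O8 carries the former H4. S2 has three neighbours in the reactant and two in the sulfenic acid.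

The step drawn here, read from left to right, is a syn elimination of a thiosulfinate over five centres, giving a thiocarbonyl compound and a sulfenic acid.

Open at this stage are three matters: the place of the transition state on the path, the height of the barrier, and the way the changes in H4-C4, H4-O8 and S1-S2 relate to each other.

Here the level is B3LYP-D3(BJ)/def2-SVP in the gas phase, energies are told in electronic energy and a barrier is measured from the minimum at the reactant end of the path, save where something else is named. The bond orders are of Wiberg's kind, in the IAO basis.

The atoms to watch are H4, with C4 on one side and O8 on the other, and the pair S1 and S2. The point at 50% of the stretch of the path in which the bonds change has an electronic energy at B3LYP-D3(BJ)/def2-SVP in the gas phase of 14.5 kcal/mol above the minimum at the reactant end of the path, with 1.44 Å for H4-O8 (bond order 0.24), 1.19 Å for H4-C4 (0.68), 2.59 Å for S1-S2 (0.50).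

Where does the transition state lie? 58% of the stretch of the path in which the bonds change lies before the transition state. The three forming and breaking bonds have made 59% of their change in bond order at the transition state, on average: by that measure (under 40% early, over 60% late) it is central; where it lies on the way, in per cent of the stretch, is another measure.

How high is it? The calculation gives a 17.9 kcal/mol barrier at B3LYP-D3(BJ)/def2-SVP in the gas phase, in electronic energy, above the minimum at the reactant end of the path. Beside it stands a 29.3 kcal/mol barrier at ωB97M-V/def2-TZVP//B3LYP-D3(BJ)/def2-SVP in the gas phase, in electronic energy, above the minimum at the reactant end of the path.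

Do the three bonds change together or one after the other? Along the path H4-C4 and H4-O8 change together. At the transition state, H4-O8, H4-C4 and S1-S2 are about equally far along. The path has a single stage.

H4, C4, O8, S1 and S2 are again the atoms to look at. The point at 99% of the stretch of the path in which the bonds change has an electronic energy at B3LYP-D3(BJ)/def2-SVP in the gas phase of 13.1 kcal/mol above the minimum at the reactant end of the path, with 1.00 Å for H4-O8 (bond order 0.77), 1.93 Å for H4-C4 (0.09), 2.83 Å for S1-S2 (0.17). For the step as drawn, the calculation finds a 12.5 kcal/mol reaction energy at B3LYP-D3(BJ)/def2-SVP in the gas phase, in electronic energy, between the minima at the two ends of the path. The def2-SVP basis is too small for the bonds of oxidised sulfur. B3LYP-D3(BJ)/def2-SVP puts this step's reaction energy too low: on the same geometries ωB97M-V/def2-TZVP gives +22.0 kcal/mol.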